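How high is the barrier of this step, and how does that number depend on the kind of energy and on the starting point of the count? In `[N-:3]=[N+:6]=[O:8].FC(F)C[C:1]#[CH:2]>>FC(F)C[c:1]1[o:8][n:6][n:3][cH:2]1`, the alkyne carbon C1 carries a difluoroethyl group through its methylene, and C2 carries hydrogen alone. In the other partner, O8 and N3 are the two ends of a three-atom chain centred on N6. O8-C1 and N3-C2 are the two new bonds, and the product is a ring of five atoms. As drawn, from left to right, this step is a 1,3-dipolar cycloaddition of nitrous oxide to an alkyne.

The forecaster reasoned that nitrous oxide was a very poor dipole. The forecaster judged its pi system to be strongly bound and its oxygen end to be reluctant to bond to carbon. A large orbital gap to the alkyne and a costly bending of the linear dipole were expected. The difluoroethyl group was thought to nudge the barrier a little upward. The forecaster reasoned that trading pi bonds for sigma bonds would normally make such a step strongly downhill. It expected the weak ring nitrogen-oxygen bond and the lost cumulated bonding of the dipole to temper that gain. The forecaster expected a clearly exothermic reaction of no spectacular size.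

The setting, unless another is named: electronic energy, ωB97M-V/def2-TZVP//B3LYP-D3(BJ)/def2-SVP, the gas phase, with a barrier measured from the separated molecules. The calculation assigns this step a barrier that comes to 28.4 kcal/mol above the separated molecules, in electronic energy at ωB97M-V/def2-TZVP//B3LYP-D3(BJ)/def2-SVP in the gas phase. The blind forecast of 30.0 kcal/mol for the barrier in electronic energy above the separated molecules at ωB97M-V/def2-TZVP//B3LYP-D3(BJ)/def2-SVP in the gas phase proved 1.6 kcal/mol too high, which counts as a hit.

Now the kind of energy. Zero-point energy brings a barrier that comes to 29.0 kcal/mol above the separated molecules, in electronic energy with zero-point energy at ωB97M-V/def2-TZVP//B3LYP-D3(BJ)/def2-SVP in the gas phase. The enthalpy of activation is the enthalpy of the transition state minus that of the reactants, so it holds zero-point and thermal terms. Its value here is a barrier that comes to 28.4 kcal/mol above the separated molecules, in enthalpy at ωB97M-V/def2-TZVP//B3LYP-D3(BJ)/def2-SVP in the gas phase. Free energy comes out as a barrier that comes to 39.1 kcal/mol above the separated molecules, in free energy (harmonic, 1 atm) at ωB97M-V/def2-TZVP//B3LYP-D3(BJ)/def2-SVP in the gas phase. Going from electronic energy to free energy (harmonic, 1 atm) at B3LYP-D3(BJ)/def2-SVP in the gas phase raises the barrier, counted from the separated molecules, by 10.7 kcal/mol. The treatment of low modes gives a barrier that comes to 39.8 kcal/mol above the separated molecules, in free energy (low modes after Grimme, 1 atm) at ωB97M-V/def2-TZVP//B3LYP-D3(BJ)/def2-SVP in the gas phase. The standard state is the last choice of this kind. The harmonic treatment then stands at a barrier that comes to 37.3 kcal/mol above the separated molecules, in free energy (harmonic, 1 M) at ωB97M-V/def2-TZVP//B3LYP-D3(BJ)/def2-SVP in the gas phase. The low-mode treatment stands at a barrier that comes to 37.9 kcal/mol above the separated molecules, in free energy (low modes after Grimme, 1 M) at ωB97M-V/def2-TZVP//B3LYP-D3(BJ)/def2-SVP in the gas phase.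

So far the count has begun at the separated molecules. The other starting point is the complex that the partners form. From there the saddle point has a barrier that comes to 31.1 kcal/mol above the complex of the two partners, in electronic energy at ωB97M-V/def2-TZVP//B3LYP-D3(BJ)/def2-SVP in the gas phase. Counted from the complex of the two partners the barrier in electronic energy at B3LYP-D3(BJ)/def2-SVP in the gas phase is 3.7 kcal/mol higher than counted from the separated molecules. Keep basis-set superposition in mind: with a double-zeta basis, partners that sit close use each other's basis functions, so the complex and the saddle point both come out a few kcal/mol too low relative to the separated molecules.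

The step ends at the product ring. The separated species show a -45.7 kcal/mol reaction energy between the separate, relaxed molecules of the two sides, in electronic energy at ωB97M-V/def2-TZVP//B3LYP-D3(BJ)/def2-SVP in the gas phase. The blind forecast of -28.0 kcal/mol for the reaction energy in electronic energy between the separate, relaxed molecules of the two sides at ωB97M-V/def2-TZVP//B3LYP-D3(BJ)/def2-SVP in the gas phase proved 17.7 kcal/mol too high. The path has a -43.1 kcal/mol reaction energy between the minima at the two ends of the path, in electronic energy at ωB97M-V/def2-TZVP//B3LYP-D3(BJ)/def2-SVP in the gas phase. The geometry method yields a -42.0 kcal/mol reaction energy between the minima at the two ends of the path, in electronic energy at B3LYP-D3(BJ)/def2-SVP in the gas phase.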